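`N#Cc1ccc([C@@:3]2(c3ccccc3)[CH2:5][C:8](=O)[O:1]2)cc1`

Notes to self, beta-lactone fragmentation. C3 carries a phenyl ring and a para-cyanophenyl ring and is bonded to the ring oxygen O1. C5 is a bare methylene between C3 and the carbonyl carbon C8, and C8 closes the four-membered ring through O1.

The reaction as drawn: `N#Cc1ccc([C@@:3]2(c3ccccc3)[CH2:5][C:8](=O)[O:1]2)cc1>>N#Cc1ccc([C:3](c2ccccc2)=[CH2:5])cc1.O=[C:8]=[O:1]`

As drawn, from left to right, this step is a loss of carbon dioxide from a beta-lactone ([2+2] cycloreversion to an alkene).

C5-C8 breaks and C3-O1 breaks. C5-C3 rises to a double bond, and O1-C8 rises to a double bond in the carbon dioxide.

How high should the climb be? From the structures one would expect C3-O1 to stretch heterolytically and put positive charge on a doubly benzylic C3. The forecaster reasoned that the phenyl ring would stabilise that charge well. The cyano group should pull electron density away and work against it. The forecaster judged that the barrier would sit above that of a diphenyl analogue. It expected the barrier to stay below that of a simple unsubstituted beta-lactone. It reasoned that no solvent would assist the charge separation.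

For the whole step, the forecaster expected the opening of the ring to pay off. Very stable carbon dioxide and a conjugated alkene should outweigh the sigma bonds lost. It expected a clearly exothermic step.

Now the calculation. Energies are given in electronic energy at ωB97M-V/def2-TZVP//B3LYP-D3(BJ)/def2-SVP in the gas phase, unless something else is named, and a barrier is counted from the reactant at its lowest located minimum.

The saddle point comes out with a barrier of 36.1 kcal/mol in electronic energy above the reactant at its lowest located minimum at ωB97M-V/def2-TZVP//B3LYP-D3(BJ)/def2-SVP in the gas phase. The blind forecast of 30.0 kcal/mol for the barrier in electronic energy above the reactant at its lowest located minimum at ωB97M-V/def2-TZVP//B3LYP-D3(BJ)/def2-SVP in the gas phase was 6.1 kcal/mol too low.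

Now up the ladder of energy kinds. Zero-point energy is the vibrational energy that a molecule keeps even in its lowest vibrational state. The first rung shows a barrier of 34.1 kcal/mol in electronic energy with zero-point energy above the reactant at its lowest located minimum at ωB97M-V/def2-TZVP//B3LYP-D3(BJ)/def2-SVP in the gas phase. One rung on stands a barrier of 34.4 kcal/mol in enthalpy above the reactant at its lowest located minimum at ωB97M-V/def2-TZVP//B3LYP-D3(BJ)/def2-SVP in the gas phase. The next rung shows a barrier of 34.0 kcal/mol in free energy (harmonic, 1 atm) above the reactant at its lowest located minimum at ωB97M-V/def2-TZVP//B3LYP-D3(BJ)/def2-SVP in the gas phase. The low modes come next, with a barrier of 33.9 kcal/mol in free energy (low modes after Grimme, 1 atm) above the reactant at its lowest located minimum at ωB97M-V/def2-TZVP//B3LYP-D3(BJ)/def2-SVP in the gas phase. The standard state is the final rung, and there the calculation has a barrier of 33.9 kcal/mol in free energy (low modes after Grimme, 1 M) above the reactant at its lowest located minimum at ωB97M-V/def2-TZVP//B3LYP-D3(BJ)/def2-SVP in the gas phase.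

Back to bare electronic energy for the starting point. The path's own end on the reactant side is a starting point too, and it need not be the reactant's lowest minimum. That minimum carries a barrier of 35.9 kcal/mol in electronic energy above the minimum at the reactant end of the path at ωB97M-V/def2-TZVP//B3LYP-D3(BJ)/def2-SVP in the gas phase.

Where does the step lead? The path ends with a reaction energy of -14.6 kcal/mol in electronic energy between the minima at the two ends of the path at ωB97M-V/def2-TZVP//B3LYP-D3(BJ)/def2-SVP in the gas phase. A second figure for the same two ends is a reaction energy of -17.8 kcal/mol in electronic energy between the minima at the two ends of the path at B3LYP-D3(BJ)/def2-SVP in the gas phase. Pulling the products apart leaves a reaction energy of -11.1 kcal/mol in electronic energy between the separate, relaxed molecules of the two sides at ωB97M-V/def2-TZVP//B3LYP-D3(BJ)/def2-SVP in the gas phase. On the overall energy of the step, the blind forecast of -16.0 kcal/mol for the reaction energy in electronic energy between the separate, relaxed molecules of the two sides at ωB97M-V/def2-TZVP//B3LYP-D3(BJ)/def2-SVP in the gas phase was 4.9 kcal/mol too low.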